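In `FC(F)(F)C[C:2](CC(F)(F)F)=[O+:1][O-:5].[NH3:7]>>FC(F)(F)C[C:2](CC(F)(F)F)([O:1][OH:5])[NH2:7]`, which of the changing bonds is the first to move?

As drawn, from left to right, this step is an addition of an N-H bond across a carbonyl oxide.

Partner A is `[O-:5][O+:1]=[C:2](CC(F)(F)F)CC(F)(F)F`, which bears O1, C2 and O5, and partner B is `[NH3:7]`, which bears H7 and N7. C2 carries two methylene groups, each bearing a trifluoromethyl group. O1 is bonded to C2 and O5; it has the formal positive charge, and O5 has the formal negative charge. Two bonds form, C2-N7 and O5-H7, and N7-H7 breaks. C2-O1 drops to a single bond. H7 therefore travels from N7 to O5, while N7 ends up on C2. Does the attack on carbon run ahead of the passage of hydrogen, or do the two share the path? And which partner supplies the electrons?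

The optimised saddle point has a single imaginary frequency of 229i cm-1. Its geometry shows lengths of 2.06 Å for C2-N7 and 1.85 Å for O5-H7 and 1.05 Å for N7-H7 at the transition state. For comparison, the path starts from N7-H7 measuring 1.03 Å at the reactant end of the path, and it finishes with C2-N7 measuring 1.45 Å at the product end of the path and O5-H7 measuring 0.98 Å.

How far has each bond come at the saddle point? Bond orders are Wiberg bond orders in the IAO basis and charges are IAO charges, at B3LYP-D3(BJ)/def2-SVP. In these terms, the bond order of C2-N7 at the transition state, 0.37, is larger than that of O5-H7, 0.11. C2-N7 has made 35% of its change in bond order at the transition state, O5-H7 has made 9% of its change in bond order, and N7-H7 has made 10% of its change in bond order. This settles the opening question: along the path N7-H7 lags behind C2-N7. In addition, along the path O5-H7 and N7-H7 change together. The path runs in one stage, and this is an early transition state.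

Now the electrons. Partner B has given up 0.23 e of charge at the transition state, and partner A has taken up 0.23 e of charge at the transition state. On N7, the path opens with a charge of -0.71 e on N7 at the reactant end of the path and arrives at a charge of -0.58 e on N7 at the transition state. The frontier orbitals give the same direction of flow: the gap from the HOMO of partner B to the LUMO of partner A at B3LYP-D3(BJ)/def2-SVP, 4.1 eV, is smaller than the gap from the HOMO of partner A to the LUMO of partner B at B3LYP-D3(BJ)/def2-SVP, 8.4 eV.

What does it cost to bend each partner into shape, and how high is the climb? Unless something else is named, barriers are counted from the separated molecules and given in free energy (harmonic, 1 atm), in the gas phase, at M06-2X/def2-TZVP//B3LYP-D3(BJ)/def2-SVP. For the shape change, the electronic distortion energy of partner A at B3LYP-D3(BJ)/def2-SVP in the gas phase, 14.5 kcal/mol, is larger than that of partner B, 1.7 kcal/mol. Set against this cost is an electronic interaction energy of -24.8 kcal/mol between the two distorted partners at the transition state at B3LYP-D3(BJ)/def2-SVP in the gas phase. The calculation gives an 8.7 kcal/mol barrier at M06-2X/def2-TZVP//B3LYP-D3(BJ)/def2-SVP in the gas phase, in free energy (harmonic, 1 atm), above the separated molecules. The step ends with a -34.9 kcal/mol reaction energy at M06-2X/def2-TZVP//B3LYP-D3(BJ)/def2-SVP in the gas phase, in free energy (harmonic, 1 atm), between the separate, relaxed molecules of the two sides.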